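The first thought on seeing `CC(C)/[CH:3]=[S+:1]/[O-:6].Fc1cccc([CH:9]=[CH2:4])c1>>CC(C)[C@@H:3]1[S:1][O:6][CH2:4][C@H:9]1c1cccc(F)c1` goes to the ring on the right-hand side. Its five atoms run C3, S1, O6, C4, C9 and back to C3. On the left, S1 carries a formal positive charge and O6 a formal negative one, and C3 is joined to S1 by a double bond. C3 also bears the isopropyl group. In the other molecule C4 is the methylene end of the alkene, and C9 carries the meta-fluorophenyl ring. On the right no formal charge remains. Two bonds form, C3-C9 and O6-C4. C3-S1 drops to a single bond, and C9-C4 drops to a single bond.

The step drawn here, read from left to right, is a 1,3-dipolar cycloaddition of a sulfine (a thiocarbonyl oxide) to an alkene.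

Partner A is `CC(C)/[CH:3]=[S+:1]/[O-:6]`, which bears S1, C3 and O6, and partner B is `[CH2:4]=[CH:9]c1cccc(F)c1`, which bears C4 and C9.

The forecaster reasoned that the methylene carbon C4 would be the most exposed end of the fluorostyrene. Bonding at C4 should leave developing radical or cationic character on C9, where the meta-fluorophenyl ring could delocalize it. The isopropyl group on C3 was thought to delay C3-C9 further. O6-C4 should therefore be the more advanced of the two bonds, and C3-C9 should stay noticeably longer. For the barrier, the forecaster judged the sulfine a moderately reactive dipole and the fluorostyrene an ordinary dipolarophile. The meta fluorine was thought to change very little. The forecaster expected the cost of bringing two molecules together to come on top of the electronic barrier. The forecaster concluded that a transition state with one bond advanced and the other still long would be central.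

Now to the optimised saddle point, an exo arrangement in which the reacting atoms form a ring of five. The path runs in one stage. The new carbon-carbon contact stands at a C3-C9 distance of 2.33 Å at the transition state. The forecast of 2.35 Å for C3-C9 was 0.02 Å too long, which counts as a hit. Across the ring, the carbon-oxygen contact comes to an O6-C4 distance of 2.01 Å. The forecast of 2.02 Å for O6-C4 was 0.01 Å too long, which counts as a hit. The finished ring has a C3-C9 distance of 1.56 Å at the product end of the path and an O6-C4 distance of 1.42 Å.

Distances alone leave open how far the bonding has come. Here by bond order is meant the Wiberg bond order in the IAO basis, by charge the IAO charge, at B3LYP-D3(BJ)/def2-SVP. For the two new bonds at the saddle point, the bond order of C3-C9 at the transition state, 0.33, is smaller than that of O6-C4, 0.41. Set against the product, C3-C9 has covered 33% of the way to its product bond order at the transition state, and O6-C4 has covered 42% of the way to its product bond order. The two forming bonds have made 38% of their change in bond order on average, and the pair shows a synchronicity of 0.89 at the transition state. Among the bonds present from the start, the saddle point has a C3-S1 bond order of 1.34 at the transition state, a C9-C4 bond order of 1.45 and an S1-O6 bond order of 1.10. As to where the saddle point lies along the path, the blind forecast that the transition state would be central does not hold: the saddle point is early.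

Charge passes between the two molecules at this point as well: partner A has taken up 0.03 e of charge at the transition state, and partner B has given up 0.03 e of charge at the transition state.

Energies come next. The level is ωB97M-V/def2-TZVP//B3LYP-D3(BJ)/def2-SVP in the gas phase and the energies are given in free energy (harmonic, 1 atm), unless something else is named; a barrier is counted from the separated molecules. Between the two relaxed ends of the step, the calculation arrives at a reaction energy in free energy (harmonic, 1 atm) between the separate, relaxed molecules of the two sides at ωB97M-V/def2-TZVP//B3LYP-D3(BJ)/def2-SVP in the gas phase that comes to -14.8 kcal/mol.

The climb to the saddle point can be split into the price of bending each partner into its transition-state shape and the interaction between the bent partners. The 14.2 kcal/mol of electronic energy to distort partner A, the 7.5 kcal/mol of electronic energy to distort partner B and the electronic interaction energy of -14.3 kcal/mol between them add up to the barrier of 7.4 kcal/mol in electronic energy above the separated molecules at B3LYP-D3(BJ)/def2-SVP in the gas phase. Of the two distortions, the electronic distortion energy of partner B at B3LYP-D3(BJ)/def2-SVP in the gas phase, 7.5 kcal/mol, is smaller than that of partner A, 14.2 kcal/mol.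

Going from the gas phase to the SMD (solvation model based on density) continuum model of acetonitrile at B3LYP-D3(BJ)/def2-SVP, in electronic energy, raises the barrier, counted from the separated molecules, by 2.6 kcal/mol. In the same way, going from the gas phase to the SMD (solvation model based on density) continuum model of toluene at B3LYP-D3(BJ)/def2-SVP, in electronic energy, raises the barrier, counted from the separated molecules, by 1.9 kcal/mol.

What remains is the height in free energy, taken method by method on one set of geometries. Keeping the structures of the saddle point and of the minima on both sides as B3LYP-D3(BJ)/def2-SVP gave them, the barrier in free energy (harmonic, 1 atm) above the separated molecules in the gas phase is 22.2 kcal/mol at B3LYP-D3(BJ)/def2-SVP, 31.2 kcal/mol at B3LYP-D3(BJ)/def2-TZVP, 27.1 kcal/mol at M06-2X/6-311+G(d,p), 36.1 kcal/mol at ωB97X-D/def2-TZVP and 33.5 kcal/mol at ωB97M-V/def2-TZVP. The blind forecast of 23.0 kcal/mol for the barrier in free energy (harmonic, 1 atm) above the separated molecules at ωB97M-V/def2-TZVP//B3LYP-D3(BJ)/def2-SVP in the gas phase was 10.5 kcal/mol too low.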